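`O=[c:2]1[o:6][c:8](-c2ccccc2)[n:7][n:4]1-c1ccncc1`

A phenyl group sits on C8, a pyridyl group, joined through the ring carbon opposite its nitrogen, sits on N4, and a carbonyl oxygen outside the ring sits on C2. The step as drawn is `O=[c:2]1[o:6][c:8](-c2ccccc2)[n:7][n:4]1-c1ccncc1>>O=[C:2]=[O:6].c1ccc([C:8]#[N+:7][N-:4]c2ccncc2)cc1`. The step drawn here, read from left to right, is a loss of carbon dioxide from a 1,3,4-oxadiazol-2(3H)-one to a nitrile imine. The reactant `O=[c:2]1[o:6][c:8](-c2ccccc2)[n:7][n:4]1-c1ccncc1` has one five-membered ring of two carbons, two nitrogens and one oxygen, with a phenyl ring and a pyridine ring attached to it as substituents. Within that ring O6 stands between the two carbons, C2 and C8, and the two nitrogens, N4 and N7, are neighbours. C2 is bonded to three atoms: the carbonyl oxygen, O6 and N4. C8 is bonded to O6, N7 and the phenyl group. N4 is bonded to C2, N7 and the pyridyl group, and N7 bears no substituent. Two ring bonds break, C8-O6 and N4-C2, and these two breaks divide the ring into two fragments. One molecule thus gives two, and no hydrogen changes place. C2 departs with both of its oxygens: C2-O6 rises to a double bond, and the fragment is carbon dioxide, `O=C=O`. The other fragment, `[C:8](#[N+:7][N-:4]c1ccncc1)c1ccccc1`, is an open chain of C8, N7 and N4. It has C8-N7 drawn as a triple bond, a formal positive charge on N7 and a formal negative charge on N4. The phenyl group stays on C8 and the pyridyl group on N4, and the bonds within these two rings are the same on both sides of the drawn reaction. Electronic energies in the gas phase, barriers from the reactant at its lowest located minimum; both levels on geometries from B3LYP-D3(BJ)/def2-SVP. The barrier of this step: 52.6 kcal/mol at B3LYP/def2-SVP; 52.8 kcal/mol at B3LYP-D3(BJ)/def2-SVP; the move, +0.2 kcal/mol. The class's own record, 35 steps computed alike: a median move of +0.1 kcal/mol, eight of ten from -0.1 kcal/mol to +0.2 kcal/mol: this step lies at the upper edge of that span. The class's median move, +0.1 kcal/mol, is small: what counts on a next step of this class computed alike is the allowance: the barrier at B3LYP/def2-SVP with the median added came within 0.2 kcal/mol of the barrier at B3LYP-D3(BJ)/def2-SVP in eight of ten or more of these steps. On this step itself 52.6 kcal/mol with the median added gives 52.7 kcal/mol, 0.1 kcal/mol from the 52.8 kcal/mol at B3LYP-D3(BJ)/def2-SVP: within that allowance.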